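Question: for the step `CC[CH2:6][C:8](=O)[CH:2]=[N+:1]=[N-:7]>>CC[CH2:6][CH:2]=[C:8]=O.[N:1]#[N:7]`, how high is the barrier, how long are the breaking bonds at the saddle point, and where on the path does the transition state lie?

The forecaster thought at once of a diazoketone that gives up dinitrogen while an alkyl group moves over. As drawn, the reactant `CC[CH2:6][C:8](=O)[CH:2]=[N+:1]=[N-:7]` carries the diazo group on C2, next to the carbonyl carbon C8, and the propyl chain is joined to C8 through its methylene carbon C6. On the way to `CC[CH2:6][CH:2]=[C:8]=O` and `[N:1]#[N:7]`, C2-N1 breaks, C6-C8 breaks and C6-C2 forms, so the chain ends up on the former diazo carbon and C8 becomes the middle carbon of the ketene.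

The forecaster reasoned that loss of dinitrogen would leave C2 carbene-like, and that the migrating carbon should steady this centre by arriving as the nitrogen departs. The forecaster judged a primary alkyl carbon to be a mediocre migrator, so it expected the shift to trail the loss of nitrogen. From this it expected C2-N1 to be already stretched at the saddle point. It expected C6-C8 to have moved only a short way from an ordinary single bond, with C6 bridging between C8 and C2. For the barrier, the forecaster argued that a thermal step with neither catalyst nor light should cost enough to need heating and should still be within reach. With nitrogen departure advanced and migration incomplete, the forecaster concluded that the transition state would be central.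

Now the calculation, beginning with geometry. The bond to nitrogen starts from a C2-N1 distance of 1.31 Å at the reactant end of the path, and the optimised saddle point has a C2-N1 distance of 2.18 Å at the transition state. On this distance, the forecast of 1.95 Å for C2-N1 is 0.23 Å shorter than the calculated value. The bond that the migrating carbon must give up starts from a C6-C8 distance of 1.52 Å at the reactant end of the path and reaches a C6-C8 distance of 1.59 Å at the transition state. The forecast of 1.65 Å for C6-C8 is 0.06 Å longer than the calculated value and counts as a hit. The new contact is found with a C6-C2 distance of 2.22 Å, against a C6-C2 distance of 1.51 Å at the product end of the path. The saddle point has a single imaginary frequency of 283i cm-1; in that motion C2-N1 makes up 73% of the stretching of the three forming and breaking bonds in the imaginary mode, and C6-C8 makes up 4% of the stretching of the three forming and breaking bonds in the imaginary mode.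

The next question is what these distances mean for the bonding. A convention is needed here: by bond order is meant the Wiberg bond order in the IAO basis, by charge the IAO charge, at B3LYP-D3(BJ)/def2-SVP. In these terms the bond order of C2-N1 at the transition state, 0.22, is smaller than that of C6-C8, 0.81. Counted as progress, C2-N1 stands at 84% of its change in bond order at the transition state, while C6-C8 stands at 17% of its change in bond order and C6-C2 stands at 17% of its change in bond order. As for the course of the reaction, the path has a single stage, and along the path C6-C8 lags behind C2-N1. The departing nitrogen N1 carries 0.26 e on N1 at the reactant end of the path and 0.05 e on N1 at the transition state. Over the whole set, on average the three forming and breaking bonds stand at 39% of their change in bond order. Concerning the place of the saddle point on the path, the blind forecast that the transition state would be central does not hold: the transition state is early.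

What remains is the energy. For all that comes next, energies are given in free energy (low modes after Grimme, 1 M) at ωB97M-V/def2-TZVP//B3LYP-D3(BJ)/def2-SVP in the gas phase, unless something else is named, and a barrier is counted from the reactant at its lowest located minimum. The products lie at a -43.0 kcal/mol reaction energy in free energy (low modes after Grimme, 1 M) between the separate, relaxed molecules of the two sides at ωB97M-V/def2-TZVP//B3LYP-D3(BJ)/def2-SVP in the gas phase. The choice of functional matters for the climb: on the geometries optimised at B3LYP-D3(BJ)/def2-SVP, the saddle point's and those of the minima on both sides, the barrier in free energy (low modes after Grimme, 1 M) above the reactant at its lowest located minimum in the gas phase comes to 39.8 kcal/mol at B3LYP-D3(BJ)/def2-SVP, 36.6 kcal/mol at M06-2X/6-31G(d), 44.9 kcal/mol at PBE0-D3(BJ)/def2-SVP, 40.7 kcal/mol at ωB97X-D/def2-SVP and 29.5 kcal/mol at ωB97M-V/def2-TZVP. The blind forecast of 27.0 kcal/mol for the barrier in free energy (low modes after Grimme, 1 M) above the reactant at its lowest located minimum at ωB97M-V/def2-TZVP//B3LYP-D3(BJ)/def2-SVP in the gas phase lies 2.5 kcal/mol under the calculated value.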